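In `CC/[N+:6]([O-:4])=[CH:7]/c1ccccc1` a phenyl group sits on C7 and an ethyl group on N6; N6 carries a formal positive charge and its neighbour O4 a formal negative charge. In `C[C:3]#[CH:8]` a methyl group sits on C3, and C8 is the terminal carbon of the triple bond, with a hydrogen on it. As drawn, the step reads `CC/[N+:6]([O-:4])=[CH:7]/c1ccccc1.C[C:3]#[CH:8]>>CC[N:6]1[O:4][C:3](C)=[CH:8][C@H:7]1c1ccccc1`. As drawn, from left to right, this step is a 1,3-dipolar cycloaddition of a nitrone to an alkyne. C7-C8 forms and O4-C3 forms. C7-N6 drops to a single bond, and a double bond remains between C3 and C8. The drawn product is a five-membered ring of N6, O4, C3, C8 and C7, with the ethyl group on N6, the methyl group on C3 and the phenyl group on C7.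

The forecaster reasoned that the triple bond would have to distort substantially to reach a bent transition structure. The nitrone should have to distort as well, and the phenyl group should add some contact with the approaching alkyne. The forecaster argued that the lack of a strong donor and acceptor pairing would keep the barrier from being low. For the reaction energy, the forecaster reasoned that two new bonds would replace the pi bond of the alkyne and the pi component of the nitrone, and that the step would release energy. The forecaster expected the weak nitrogen-oxygen single bond and the new ring to give back part of that gain. The forecaster thought an alkyne partner would release more energy than an alkene partner.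

Energies are given in electronic energy at ωB97M-V/def2-TZVP//B3LYP-D3(BJ)/def2-SVP in the gas phase and a barrier is counted from the separated molecules, unless something else is named. The calculation gives a 17.5 kcal/mol barrier at ωB97M-V/def2-TZVP//B3LYP-D3(BJ)/def2-SVP in the gas phase, in electronic energy, above the separated molecules. As for the height of the climb, the blind forecast of 15.5 kcal/mol for the barrier in electronic energy above the separated molecules at ωB97M-V/def2-TZVP//B3LYP-D3(BJ)/def2-SVP in the gas phase proved 2.0 kcal/mol too low, which counts as a hit.

The separated molecules are one starting point for the count. The two partners also form a complex, and the same saddle point then comes with a 23.7 kcal/mol barrier at ωB97M-V/def2-TZVP//B3LYP-D3(BJ)/def2-SVP in the gas phase, in electronic energy, above the complex of the two partners. Counted from the complex of the two partners the barrier in electronic energy at B3LYP-D3(BJ)/def2-SVP in the gas phase is 8.1 kcal/mol higher than counted from the separated molecules. Keep basis-set superposition in mind: with a double-zeta basis, partners that sit close use each other's basis functions, so the complex and the saddle point both come out a few kcal/mol too low relative to the separated molecules.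

The method applied to the fixed geometries is the next thing to vary. On the geometries optimised at B3LYP-D3(BJ)/def2-SVP, the saddle point's and those of the minima on both sides, the barrier in electronic energy above the separated molecules in the gas phase comes to 13.5 kcal/mol at B3LYP-D3(BJ)/def2-SVP, 17.4 kcal/mol at M06-2X/6-311+G(d,p), 19.3 kcal/mol at M06-2X/def2-TZVP, 12.1 kcal/mol at PBE0-D3(BJ)/def2-SVP and 17.5 kcal/mol at ωB97M-V/def2-TZVP. Each of these can be set against the method that produced the geometries. From B3LYP-D3(BJ)/def2-SVP to M06-2X/6-311+G(d,p)//B3LYP-D3(BJ)/def2-SVP the barrier, counted from the separated molecules, rises by 3.9 kcal/mol; both barriers are in electronic energy in the gas phase. Likewise, from B3LYP-D3(BJ)/def2-SVP to M06-2X/def2-TZVP//B3LYP-D3(BJ)/def2-SVP the barrier, counted from the separated molecules, rises by 5.8 kcal/mol; both barriers are in electronic energy in the gas phase. In the other direction, from B3LYP-D3(BJ)/def2-SVP to PBE0-D3(BJ)/def2-SVP//B3LYP-D3(BJ)/def2-SVP the barrier, counted from the separated molecules, falls by 1.4 kcal/mol; both barriers are in electronic energy in the gas phase.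

Two continuum models for each of two solvents enter last. At B3LYP-D3(BJ)/def2-SVP, in electronic energy, a conductor-like polarizable continuum model of toluene in place of the gas phase raises the barrier, counted from the separated molecules, by 2.0 kcal/mol, and at B3LYP-D3(BJ)/def2-SVP, in electronic energy, the SMD (solvation model based on density) continuum model of toluene in place of the gas phase raises the barrier, counted from the separated molecules, by 2.3 kcal/mol. For the second solvent, at B3LYP-D3(BJ)/def2-SVP, in electronic energy, a conductor-like polarizable continuum model of acetonitrile in place of the gas phase raises the barrier, counted from the separated molecules, by 3.7 kcal/mol, and at B3LYP-D3(BJ)/def2-SVP, in electronic energy, the SMD (solvation model based on density) continuum model of acetonitrile in place of the gas phase raises the barrier, counted from the separated molecules, by 3.5 kcal/mol.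

There remains the question of where the step leads. The step has a reaction energy of -46.7 kcal/mol at ωB97M-V/def2-TZVP//B3LYP-D3(BJ)/def2-SVP in the gas phase, in electronic energy, between the separate, relaxed molecules of the two sides. The blind forecast of -35.0 kcal/mol for the reaction energy in electronic energy between the separate, relaxed molecules of the two sides at ωB97M-V/def2-TZVP//B3LYP-D3(BJ)/def2-SVP in the gas phase proved 11.7 kcal/mol too high. The path has a reaction energy of -39.7 kcal/mol at ωB97M-V/def2-TZVP//B3LYP-D3(BJ)/def2-SVP in the gas phase, in electronic energy, between the minima at the two ends of the path. The same path has a reaction energy of -34.4 kcal/mol at B3LYP-D3(BJ)/def2-SVP in the gas phase, in electronic energy, between the minima at the two ends of the path.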